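Student: For the reaction `C[Si](C)(C)[CH:2]=[N+:3]=[N-:8].C[C:1]1=[CH:4]C1>>C[Si](C)(C)[C@H:2]1[N:3]=[N:8][C@H:4]2C[C@@:1]12C`, how far along its path does the saddle point lie, and where does that stand among steps of the same class?

Tutor: Two bonds form, C2-C1 and N8-C4. C2-N3 drops to a single bond, and C1-C4 drops to a single bond. The step drawn here, read from left to right, is a 1,3-dipolar cycloaddition of a diazo compound to an alkene.

Let us take the two molecules one at a time and read them from their structures. The molecule on the left is trimethylsilyldiazomethane. Its carbon C2 carries one hydrogen and a silicon atom with three methyl groups, and C2 is doubly bonded to N3. N3 has the formal positive charge and is doubly bonded to the terminal nitrogen N8, which has the formal negative charge. So C2, N3 and N8 make an unbranched chain of three atoms, and C2 and N8 are its two ends.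

The molecule on the right is a cyclopropene, a three-membered carbon ring. C1 and C4 are joined by the double bond, and the remaining ring member is a methylene carbon joined to both of them. C1 bears a methyl group and C4 bears one hydrogen, so the two alkene carbons are distinct.

The labels say which end meets which. C2, the carbon with the silyl group, bonds to C1, the carbon with the methyl group, and the terminal nitrogen N8 bonds to C4, the carbon with the hydrogen. At the saddle point the reacting atoms C2, N3, N8, C4 and C1 form a ring of five atoms.

Now the product. It has a five-membered ring made of C2, N3, N8, C4 and C1, fused along C1 and C4 to the three-membered ring, which is still there with its methylene carbon. N3 and N8 are joined by a double bond, and the drawn molecule carries no formal charges. C2 holds its hydrogen and the silyl group. C1 has four carbon neighbours: the methyl group, the methylene carbon, C4 and C2. The silyl group and the methyl group therefore stand on neighbouring ring atoms, C2 and C1.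

At B3LYP-D3(BJ)/def2-SVP in the gas phase: electronic energies, counted from the complex of the two partners; a bond's progress is the share made of its change in Wiberg bond order between the path's two ends. 15.1 kcal/mol is the barrier, -45.5 kcal/mol the reaction energy. The saddle point has C2-C1 at 2.27 Å (bond order 0.31) and N8-C4 at 2.34 Å (bond order 0.26). On the mean the two forming bonds have come 28% of their way at the saddle point; the 657 steps of its class computed alike show a median of 34%, eight of ten between 27% and 39%: this step lies at the lower edge of that span, within a point of its end. Cut in two at their median reaction energy, -23.3 kcal/mol, these steps part so: the more downhill half has its saddle points at a median of 32%, the other half at 37%: in this class the bonds have come less far at the saddle points of the more downhill steps; this step is of the more downhill half. Taken class by class, 87 classes computed alike: the classes' saddle points lie at a median of 27% in the third with the most downhill median reaction energies (-107.9 kcal/mol to -31.5 kcal/mol), 39% in the middle third, 51% in the third at the uphill end (-9.5 kcal/mol to +39.7 kcal/mol); this step's class, at -23.3 kcal/mol, belongs to the middle third; for related steps textbooks know this direction, the more downhill the earlier the saddle point, as the Hammond postulate. A next step of this step's class has 7 points to allow for around the class's median: eight of ten or more of its steps keep within that; less far the more downhill that next step is. At the more reliable ωB97M-V/def2-TZVP the median reaction energy for this step's class would be about -31 kcal/mol in place of -23.3 kcal/mol.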